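`CCc1cc[c:1](-[c:2]2[n:9][o:4][c:6](=O)[o:3]2)cc1`

I start with the drawing and ask what sits where. C1 is a carbon of a benzene ring. An ethyl group stands on the ring carbon across from C1. C1 is bonded to C2, and C2 belongs to a second ring. That ring has five members: C2, N9, O4, C6 and O3. N9 sits next to C2 on one side, and O3 sits next to C2 on the other. O4 links N9 to C6. C6 carries a carbonyl oxygen outside the ring, and it is bonded to O3 as well.

Here is the reaction as drawn: `CCc1cc[c:1](-[c:2]2[n:9][o:4][c:6](=O)[o:3]2)cc1>>CCc1cc[c:1]([N:9]=[C:2]=[O:3])cc1.O=[C:6]=[O:4]`.

As drawn, from left to right, this step is a loss of carbon dioxide from a dioxazolone to an isocyanate (the Lossen type).

I read off what must change. On the right, N9 stands on C1, C2 stands between N9 and O3, and C6 has left with O4 and its carbonyl oxygen. So C1-N9 forms. C1-C2 breaks. N9-O4 breaks, and C6-O3 breaks. That is one bond made and three broken. C2-O3 gains double-bond character, and so does O4-C6. The aryl ring has to move from C2 over to N9, and the five-membered ring has to open in two places. My questions are plain. In what sequence do these bonds go? What shape has the path? How high is the barrier?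

Before I touch any number, I set down what a forecaster expected from the structures alone. The forecaster reasoned that N9-O4 would be the weakest link in the ring. It thought that a single bond between two electronegative atoms should stretch first. It expected the ring to open and carbon dioxide to start leaving as one stage of the path. The aryl shift would then come as a second stage, through one barrier and with no stable intermediate between the two. The forecaster assumed that C1-N9 would form only once N9 had lost O4. The forecaster judged that the transition state would sit around the breaking of N9-O4. C1 would still be bonded to C2 there and the ring would be only partly opened. That would place the transition state near the middle of the path. The forecaster argued that a fragmentation of this ring would need heating. It inferred a definite height for the barrier from that.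

Now the calculation. I need its terms before I read anything. Unless something else is named, an energy here is an electronic energy at B3LYP-D3(BJ)/def2-SVP in the gas phase, and a barrier is counted from the minimum at the reactant end of the path. The bond orders are of Wiberg's kind, in the IAO basis and the charges are IAO charges.

I begin by asking where the top of the climb sits. The transition state lies at 34% of the stretch of the path in which the bonds change. The blind forecast that the transition state would be central holds: judged by how far the bond changes have come, the transition state is central.

I stop at that point. I read the two ring bonds that open and the two bonds around C1. At 34% of the stretch of the path in which the bonds change the electronic energy at B3LYP-D3(BJ)/def2-SVP in the gas phase is 42.0 kcal/mol above the minimum at the reactant end of the path, with C1-N9 at 2.13 Å (bond order 0.19), C1-C2 at 1.53 Å (0.85), N9-O4 at 1.95 Å (0.34), C6-O3 at 2.05 Å (0.24).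

Now the height of that point as a barrier. The climb comes out as a 42.0 kcal/mol barrier in electronic energy above the minimum at the reactant end of the path at B3LYP-D3(BJ)/def2-SVP in the gas phase. Beside it stands a 44.9 kcal/mol barrier in electronic energy above the minimum at the reactant end of the path at ωB97M-V/def2-TZVP//B3LYP-D3(BJ)/def2-SVP in the gas phase. On the height, the blind forecast of 31.0 kcal/mol for the barrier in electronic energy above the minimum at the reactant end of the path at B3LYP-D3(BJ)/def2-SVP in the gas phase lies 11.0 kcal/mol under the calculated value.

I go back to the bonds and compare them at the top. At the transition state, N9-O4 is further along than C1-N9. C6-O3 is further along than C1-N9 at the transition state. At the transition state, C1-C2 and C1-N9 are about equally far along.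

Do the bonds change together or one after the other? I want a mark for each bond along the path. N9-O4 reaches half of its change at 27% of the stretch of the path in which the bonds change. C1-N9 reaches half of its change at 57% of that stretch. The blind forecast that N9-O4 would change before C1-N9 along the path holds: along the path N9-O4 changes before C1-N9.

The next pair is C6-O3 and C1-N9. Along the path C6-O3 changes before C1-N9. And the old bond of the aryl carbon? I set C1-C2 against N9-O4. Along the path C1-C2 lags behind N9-O4. Then the shape of the path: the blind forecast that the path would run in two stages does not hold: the path has a single stage.

One point remains to look at, at the far end of the stretch. I keep my eye on C1 and its two partners, N9 and C2. At 99% of the stretch of the path in which the bonds change the electronic energy at B3LYP-D3(BJ)/def2-SVP in the gas phase is 16.7 kcal/mol below the minimum at the reactant end of the path, with C1-N9 at 1.45 Å (bond order 0.92), C1-C2 at 2.05 Å (0.08), N9-O4 at 2.75 Å (0.00), C6-O3 at 2.56 Å (0.01). At 99% of that stretch the path is not yet at its end: the energy there lies 28.4 kcal/mol above the minimum at the product end of the path. The step has a reaction energy in electronic energy between the minima at the two ends of the path at B3LYP-D3(BJ)/def2-SVP in the gas phase that comes to -45.1 kcal/mol.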